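Look at the step as drawn, class: `CO[c:6]1[cH:7][cH:9]o[cH:5]1.Clc1ccccc1[CH:3]=[O:4]>>CO[C:6]1=[CH:7][C@H:9]2O[C@@H:5]1[C@H:3](c1ccccc1Cl)[O:4]2`. What sits on or next to the reacting atoms? In the five-membered ring, C6 carries the methoxy group, and C5 stands right next to it. The ring oxygen joins C5 to C9, and C7 lies between C6 and C9. On the other partner, C3 carries one hydrogen, the double bond to O4 and a benzene ring, whose chlorine stands on the carbon neighbouring the one bonded to C3. Which bonds must change? Two new bonds form, C5-C3 and C9-O4. C3-O4 drops to a single bond, C5-C6 and C7-C9 each drop to a single bond, and C6-C7 rises to a double bond. The step drawn here, read from left to right, is a hetero-Diels-Alder reaction of a diene with a heterodienophile.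

Where do the structures come from? The saddle point and the minima on both sides were optimised at B3LYP-D3(BJ)/def2-SVP in the gas phase, and every other level you meet today is a single point on those structures. At the saddle point the reacting atoms form a ring of six atoms, and the shape is exo. That leaves you with three open questions. How high is the barrier at each level? Where does the product side lie at each level? And how far does each level stand from the geometry's own?

From here on, unless the sentence names something else, read every energy as electronic energy at B3LYP-D3(BJ)/def2-SVP in the gas phase and every barrier as measured from the separated molecules. Now the barrier: in the calculation, level after level on the same structures (the saddle point and the minima on both sides, from B3LYP-D3(BJ)/def2-SVP), the barrier in electronic energy above the separated molecules in the gas phase reads 17.3 kcal/mol at B3LYP-D3(BJ)/def2-SVP, 25.9 kcal/mol at B3LYP/def2-SVP, 16.2 kcal/mol at B3LYP-D3(BJ)/6-31G(d), 21.0 kcal/mol at B3LYP-D3(BJ)/def2-TZVP, 18.1 kcal/mol at ωB97M-V/def2-TZVP and 19.4 kcal/mol at ωB97X-D/6-311+G(d,p).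

And the product side? The geometry's own level returns a 1.2 kcal/mol reaction energy between the separate, relaxed molecules of the two sides, in electronic energy at B3LYP-D3(BJ)/def2-SVP in the gas phase. The next single point supplies an 8.8 kcal/mol reaction energy between the separate, relaxed molecules of the two sides, in electronic energy at B3LYP/def2-SVP//B3LYP-D3(BJ)/def2-SVP in the gas phase. Then comes a -0.9 kcal/mol reaction energy between the separate, relaxed molecules of the two sides, in electronic energy at B3LYP-D3(BJ)/6-31G(d)//B3LYP-D3(BJ)/def2-SVP in the gas phase. After that you read a 5.0 kcal/mol reaction energy between the separate, relaxed molecules of the two sides, in electronic energy at B3LYP-D3(BJ)/def2-TZVP//B3LYP-D3(BJ)/def2-SVP in the gas phase. The two remaining levels bring a -4.7 kcal/mol reaction energy between the separate, relaxed molecules of the two sides, in electronic energy at ωB97M-V/def2-TZVP//B3LYP-D3(BJ)/def2-SVP in the gas phase. Beside it stands a -1.9 kcal/mol reaction energy between the separate, relaxed molecules of the two sides, in electronic energy at ωB97X-D/6-311+G(d,p)//B3LYP-D3(BJ)/def2-SVP in the gas phase.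

What separates the barriers from the one at the geometry's own level? Start with the dispersion term: at B3LYP-D3(BJ)/def2-SVP, in electronic energy, the D3(BJ) dispersion term lowers the barrier, counted from the separated molecules, by 8.6 kcal/mol. Take the basis set next: in electronic energy in the gas phase, the change from B3LYP-D3(BJ)/def2-SVP to B3LYP-D3(BJ)/def2-TZVP//B3LYP-D3(BJ)/def2-SVP raises the barrier, counted from the separated molecules, by 3.7 kcal/mol. Now for the two remaining levels, one at a time: in electronic energy in the gas phase, the change from B3LYP-D3(BJ)/def2-SVP to ωB97M-V/def2-TZVP//B3LYP-D3(BJ)/def2-SVP moves the barrier, counted from the separated molecules, by 0.8 kcal/mol: the two values count as about the same. And the other one? Here, in electronic energy in the gas phase, the change from B3LYP-D3(BJ)/def2-SVP to ωB97X-D/6-311+G(d,p)//B3LYP-D3(BJ)/def2-SVP raises the barrier, counted from the separated molecules, by 2.1 kcal/mol.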